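Exam question: follow the step `C/[CH:1]=[N+:6](/C)[O-:8].CCC/[CH:9]=[CH:4]/C>>CCC[C@H:9]1[C@H:1](C)[N:6](C)[O:8][C@@H:4]1C` along its path, and state where its transition state lies and how high its barrier stands.

Two bonds form, C1-C9 and O8-C4. None breaks as drawn. C1-N6 drops to a single bond, and C9-C4 drops to a single bond. N6-O8 is drawn as a single bond on both sides.

The structures show how the atoms meet. In `C/[CH:1]=[N+:6](/C)[O-:8]`, C1 carries a methyl group and a hydrogen and is doubly bonded to N6. N6 carries another methyl group and O8, with a formal positive charge on N6 and a formal negative charge on O8. In `CCC/[CH:9]=[CH:4]/C`, the double bond joins C9, which carries a propyl group, to C4, which carries a methyl group. C1 and O8 are the two ends of the three-atom unit C1, N6, O8, so C1 meets C9 and O8 meets C4.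

The product `CCC[C@H:9]1[C@H:1](C)[N:6](C)[O:8][C@@H:4]1C` carries no formal charges. It holds a ring of five atoms. Its ring runs through C1, N6, O8, C4 and C9 and back to C1. C1, N6 and C4 each keep their methyl group, and C9 keeps its propyl group. The transition state on this path is exo.

As drawn, from left to right, this step is a 1,3-dipolar cycloaddition of a nitrone to an alkene.

Throughout, energies are given in electronic energy at B3LYP-D3(BJ)/def2-SVP in the gas phase and a barrier is counted from the complex of the two partners, unless something else is named. As for the bonds, by bond order is meant the Wiberg bond order in the IAO basis, by charge the IAO charge.

The atom pairs to watch are C1 with C9 and O8 with C4. At 2% of the stretch of the path in which the bonds change, the electronic energy at B3LYP-D3(BJ)/def2-SVP in the gas phase is 7.6 kcal/mol above the complex of the two partners, with C1-C9 at 2.70 Å (bond order 0.05), O8-C4 at 2.55 Å (0.06).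

Where does the transition state lie? The transition state is reached at 47% of the stretch of the path in which the bonds change.

How high is the barrier there? The calculation puts the step at a 17.5 kcal/mol barrier in electronic energy above the complex of the two partners at B3LYP-D3(BJ)/def2-SVP in the gas phase. Beside it stands a 21.4 kcal/mol barrier in electronic energy above the complex of the two partners at ωB97M-V/def2-TZVP//B3LYP-D3(BJ)/def2-SVP in the gas phase.

How far have the two forming bonds come at the transition state? At the transition state the two forming bonds stand, on average, at 38% of their change in bond order; under 40% counts as early and over 60% as late, so it is early; the per cent of the stretch measures something else, the place on the way. Along the path the bonds change in one stage.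

The bonds to read at that place are C1-C9 and O8-C4. At 47% of the stretch of the path in which the bonds change, the electronic energy at B3LYP-D3(BJ)/def2-SVP in the gas phase is 17.5 kcal/mol above the complex of the two partners, with C1-C9 at 2.16 Å (bond order 0.40), O8-C4 at 2.15 Å (0.33).

At 47% of that stretch the path is not yet at its end: the energy there lies 39.0 kcal/mol above the minimum at the product end of the path. The step has a -21.5 kcal/mol reaction energy in electronic energy between the minima at the two ends of the path at B3LYP-D3(BJ)/def2-SVP in the gas phase.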